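How high is the barrier for this ring? I turn to the drawing.

`[O:3]([C@@H:5]1[C@@H:7]([OH:10])[C@@H:1]([O:4][C@@H:2]([O:8]C[C@]2(O)[C@H]([C@@H](OC2)Oc2c(oc3c(c(cc(c3)O)O)c2=O)-c2cc(c(cc2)O)O)O)[C@@H:6]1[OH:11])[CH3:9])C`

I follow the moving ring: C7-C1-O4-C2-C6-C5, and back to C7. O4 is its ring oxygen. A methyl group, C9, hangs on C1. A methoxy group sits on C5 through O3. Hydroxyl groups O10 and O11 sit on C7 and C6. C2 carries O8, the link to a second sugar ring and the aromatic system beyond it. No bond forms or breaks: this is a tetrahydropyran ring moving out of its chair. The chair is the one in which O10 on C7 is axial, C9 on C1 is axial, O8 on C2 is equatorial, O11 on C6 is equatorial and O3 on C5 is axial. OrbMol v2 (a neural network potential) supplied the geometries and energies.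

The forecaster read this chair as the poorer of the pair for this sugar, with too many groups axial. It saw C9 and O3 on one face, flanking C7 and pressed against each other, and O10 axial on the other face, while equatorial O8 gave up the stabilisation an axial oxygen on C2 drew from the ring oxygen. A start already strained would shed that strain early as C9 splayed away from O3, so the forecaster placed the barrier below that of an unstrained pyranose. The transition state still had to pay for eclipsing around C6-C5 and C5-C7, and perhaps for stretched hydrogen bonds among O10, O11 and O3. The twist-boat ordinarily lay well above a good chair, but the forecaster let the relief of that contact and a more axial-like O8 offset most of the gap. Hydroxyl groups re-forming hydrogen bonds, with O11 perhaps reaching O8 or the large side chain, left the end only slightly uphill.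

Now the calculation. The ring sets out as a chair and finishes as a twist-boat. Barriers count from the starting minimum, as gas-phase electronic energy, unless noted. I find a saddle point 7.8 kcal/mol above the start in electronic energy, and with it a barrier of 7.2 kcal/mol in free energy at 298 K, low modes treated after Grimme. The barrier rests on a single starting conformer. On the barrier in electronic energy the forecaster named 6.5 kcal/mol, which is 1.3 kcal/mol too low. At the saddle point the ring's puckering amplitude comes to 0.54 Å; it is 0.56 Å in the chair and 0.76 Å in the twist-boat. I also read 5.4 kcal/mol in electronic energy for the reverse step. The step ends 2.4 kcal/mol above its start in electronic energy. In free energy at 298 K the end lies at 1.4 kcal/mol against the start. The guess of 1.5 kcal/mol for the end minus the start in electronic energy was 0.9 kcal/mol too low. The potential stands in for ωB97M-V/def2-TZVPD. Whether this chair is the lower of the two was not computed. This is the first leg of a ring inversion; the way on to the other chair was not computed.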